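`Br[C:1]([CH:7]=[CH2:4])=[CH2:9].O=C/[CH:8]=[CH:5]/Cl>>O=C[C@@H:8]1[CH2:4][CH:7]=[C:1](Br)[CH2:9][C@H:5]1Cl`

`Br[C:1]([CH:7]=[CH2:4])=[CH2:9].CC/[CH:5]=[CH:8]/C=O>>CC[C@H:5]1[CH2:9][C:1](Br)=[CH:7][CH2:4][C@@H:8]1C=O`

Taken from left to right as drawn, the one reaction is a Diels-Alder reaction and so is the other.

The chloro member and the ethyl member share one left-hand molecule, the diene `Br[C:1]([CH:7]=[CH2:4])=[CH2:9]`, in which C1 carries the bromine, C9 is the methylene end on C1 and C4 is the methylene end on C7. Beside it on the left stands, in each member, an aldehyde whose formyl group sits on C8 of a C8-C5 double bond. The right-hand side of each member is a single molecule, a six-membered ring of C4, C7, C1, C9, C5 and C8. Two bonds stand on the right that the left lacks: C4-C8 and C9-C5. Three double bonds of the left-hand side are gone: C1-C9, C4-C7 and C8-C5 each drops to a single bond. C7-C1 rises to a double bond, and the bromine stays on this new double bond. The one group that is changed is the group on C5: a chlorine atom in the chloro member, an ethyl group in the ethyl member. On both sides of each reaction it sits directly on C5, an atom at which C9-C5 forms and C8-C5 drops to a single bond.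

The four numbers rest on the structures optimised at B3LYP-D3(BJ)/def2-SVP; a difference of 1.0 kcal/mol or less is too close to call; above that, the lower reaction energy is the more negative or less positive one; gas phase and electronic energy are common to the four reaction energies; one definition serves both members: right-hand side less left-hand side, taken between the separate, relaxed molecules of the two sides.

At B3LYP-D3(BJ)/def2-SVP, -47.7 kcal/mol is computed as the reaction energy of the chloro member, -42.7 kcal/mol as that of the ethyl member; the chloro member's reaction energy is the lower of the two, by 5.0 kcal/mol.

The chloro member has a reaction energy of -39.0 kcal/mol at B3LYP-D3(BJ)/def2-TZVP, the ethyl member one of -34.3 kcal/mol; the chloro member's reaction energy is the lower of the two, by 4.7 kcal/mol.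

The ethyl member's reaction energy less the chloro member's equals the energy of an exchange on paper, in which the ethyl member's reaction runs forwards and the chloro member's backwards.

From B3LYP-D3(BJ)/def2-SVP to B3LYP-D3(BJ)/def2-TZVP, +8.7 kcal/mol is the shift of the chloro member's reaction energy and +8.4 kcal/mol that of the ethyl member's: the difference goes from +5.0 kcal/mol to +4.7 kcal/mol, a change of 0.3 kcal/mol.

The count for this class covers 3,580 pairs built from 3,825 reactions: 0.4 kcal/mol is the median size of a difference's change, 7.7 kcal/mol that of a reaction energy's shift; in eight pairs out of ten the change is 0.9 kcal/mol or less; a lower member can be named at B3LYP-D3(BJ)/def2-SVP in 2,304 pairs: at B3LYP-D3(BJ)/def2-TZVP the same member is lower in 2,049, the other in 27, and the call is too close in 228; this pair is part of that count.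

Given a further pair from this class, carry the difference at B3LYP-D3(BJ)/def2-SVP over unchanged; eight times out of ten the difference at B3LYP-D3(BJ)/def2-TZVP lies within 0.9 kcal/mol of that; the lower member stays the lower in 2,049 of 2,304 pairs that can be ranked; single reaction energies are shifted at least twice as much, 7.7 kcal/mol against 0.4 kcal/mol in the median; the counts compare one setting with the other and give no verdict on either level.

Held against that rule, this pair's difference changes by 0.3 kcal/mol, within the rule's 0.9 kcal/mol; the chloro member stays the lower member, at B3LYP-D3(BJ)/def2-SVP and at B3LYP-D3(BJ)/def2-TZVP.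

How often such an estimate holds was counted on some computed cases of the class; for further cases it may hold less often.

B3LYP-D3(BJ)/def2-TZVP puts the reaction energies too high: on the same geometries ωB97M-V/def2-TZVP gives -48.4 kcal/mol for the chloro member and -44.0 kcal/mol for the ethyl member.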